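Let us put the step on the board and start from the drawing alone: `C/[CH:4]=[CH:2]\[CH:7]=[C:8](/C)O>>C[C@H:4]1[C@@H:2]2[C@H:7]1[C@@:8]2(C)O`. The forecaster pictured a diene folding into a bicyclobutane. We can read the same things off the drawing. The chain runs C4, C2, C7, C8. C4 carries a methyl group, and C8 carries a methyl group and a hydroxyl group. Two bonds form, C8-C2 and C7-C4, while C8-C7 and C2-C4 each drop to a single bond. The product has two three-membered rings that share an edge.

The forecaster reasoned that the product would lie high above the reactant because both pi bonds would be traded for sigma bonds in small rings. It judged that the allowed route would need a twisted geometry with one new bond running ahead of the other. The forecaster reasoned that the barrier would have to pay for building the bicycle and for the twist as well. It expected the hydroxyl group to make the C8 end somewhat richer in electrons. That should favour C7-C4 forming first, with C8-C2 lagging. Both forming bonds should be fairly short by the top of the climb, and the carbon skeleton should already be strongly pyramidalised. The forecaster concluded that the transition state would be late.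

Now we turn to the calculation and begin with the geometry. What does the saddle point look like? The calculation locates it with a single imaginary frequency of 129i cm-1, and the reacting atoms form a ring of four atoms there.

How close are C8 and C2 at this point? The optimised structure has a C8-C2 distance of 1.55 Å at the transition state, and the bond ends up with a C8-C2 distance of 1.51 Å at the product end of the path. The blind forecast of 2.35 Å for C8-C2 at the transition state came out 0.80 Å too long.

And what about the pair C7 and C4? Here the structure shows a C7-C4 distance of 2.54 Å, and the closed ring has a C7-C4 distance of 1.50 Å at the product end of the path. The blind forecast of 2.10 Å for C7-C4 at the transition state came out 0.44 Å too short.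

Distance gives us one view of the bonds, and we want a second. By bond order is meant the Wiberg bond order in the IAO basis, by charge the IAO charge, at B3LYP-D3(BJ)/def2-SVP. How far have the bonds come? For the two new bonds, we read a bond order of 0.86 for C8-C2 at the transition state and a bond order of 0.18 for C7-C4. The other two bonds in play carry a bond order of 1.11 for C8-C7 and a bond order of 1.71 for C2-C4. On the scale from reactant to product, C8-C2 stands at 90% of its change in bond order, and C7-C4 stands at 18% of its change in bond order. Across the pair, the two forming bonds have made 54% of their change in bond order on average.

As for the look of the whole structure, the blind forecast that the transition state would be late does not hold: this is a central transition state. At the transition state, C7-C4 is less advanced than C8-C2. The blind forecast that C7-C4 would form first, with C8-C2 lagging, does not hold either. What moves as the system crosses the saddle point? C7-C4 makes up 96% of the stretching of the two forming bonds in the imaginary mode, and C8-C2 makes up 4% of the stretching of the two forming bonds in the imaginary mode.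

That leaves the energies, which we have held back until now. The level is M06-2X/def2-TZVP//B3LYP-D3(BJ)/def2-SVP in the gas phase and the energies are given in electronic energy, unless something else is named; a barrier is counted from the minimum at the reactant end of the path. Comparing the two ends of the path, the calculation arrives at a 27.1 kcal/mol reaction energy in electronic energy between the minima at the two ends of the path at M06-2X/def2-TZVP//B3LYP-D3(BJ)/def2-SVP in the gas phase. How high is the saddle point itself? For that question we have a barrier of 78.5 kcal/mol in electronic energy above the minimum at the reactant end of the path at M06-2X/def2-TZVP//B3LYP-D3(BJ)/def2-SVP in the gas phase. The blind forecast of 62.0 kcal/mol for the barrier in electronic energy above the minimum at the reactant end of the path at M06-2X/def2-TZVP//B3LYP-D3(BJ)/def2-SVP in the gas phase came out 16.5 kcal/mol too low.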